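Let us begin with the bonds, and you can tick them off on the labelled reaction `N#CC[C@@H:9]1[O:1][CH2:3]1>>N#CC[CH2:9][O+:1]=[CH-:3]`. C9-H3 forms. C3-H3 breaks, and C9-C3 breaks. C3-O1 rises to a double bond, as the drawing of the product shows.

What do you start from? The reactant `N#CC[C@@H:9]1[O:1][CH2:3]1` is a three-membered ring of C9, O1 and C3, and C9 also carries the methylene group that leads to the cyano group. What do you end with? In `N#CC[CH2:9][O+:1]=[CH-:3]` the ring is gone: O1 is still joined to C9 and to C3, O1 is drawn with a positive formal charge and C3 with a negative one, and the former H3 now stands on C9.

So one hydrogen travels from one ring carbon to the other, and the link between these two carbons is given up in the same step. What does the saddle point look like? Three of the four named atoms form a ring there, and a bond that changes lies outside that ring.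

Where do the geometries come from? The saddle point and the minima on both sides of it were optimised at B3LYP-D3(BJ)/def2-SVP, and each of the other levels is a single point on those geometries.

Now you have two questions. How high is the barrier of this step? And by how much does the number differ when you keep the geometries and change the level?

One convention comes before any energy: unless something else is named, an energy here is an electronic energy at B3LYP-D3(BJ)/def2-SVP in the gas phase, and a barrier is counted from the minimum at the reactant end of the path.

For the height, take all three levels in one breath: on the geometries optimised at B3LYP-D3(BJ)/def2-SVP, the saddle point's and those of the minima on both sides, the barrier in electronic energy above the minimum at the reactant end of the path in the gas phase comes to 82.0 kcal/mol at B3LYP-D3(BJ)/def2-SVP, 82.2 kcal/mol at B3LYP/def2-SVP and 81.4 kcal/mol at M06-2X/def2-TZVP.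

How does the energy of the product end stand? At the geometry's own level the calculation gives a 48.0 kcal/mol reaction energy in electronic energy between the minima at the two ends of the path at B3LYP-D3(BJ)/def2-SVP in the gas phase. Next to it stands a 48.0 kcal/mol reaction energy in electronic energy between the minima at the two ends of the path at B3LYP/def2-SVP//B3LYP-D3(BJ)/def2-SVP in the gas phase. The third level yields a 50.9 kcal/mol reaction energy in electronic energy between the minima at the two ends of the path at M06-2X/def2-TZVP//B3LYP-D3(BJ)/def2-SVP in the gas phase.

That leaves your second question, the shifts, in the same order of levels. For the one that keeps the basis set: set against B3LYP-D3(BJ)/def2-SVP, B3LYP/def2-SVP//B3LYP-D3(BJ)/def2-SVP moves the barrier, counted from the minimum at the reactant end of the path, by 0.2 kcal/mol, which counts as about the same, both in electronic energy in the gas phase. And for the remaining one: set against B3LYP-D3(BJ)/def2-SVP, M06-2X/def2-TZVP//B3LYP-D3(BJ)/def2-SVP moves the barrier, counted from the minimum at the reactant end of the path, by 0.6 kcal/mol, which counts as about the same, both in electronic energy in the gas phase.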